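`COC/[CH:5]=[CH:3]/[CH2:6][B:7](OC)OC`

Take the bonds B7-C5 and B7-C6 in `COC/[CH:5]=[CH:3]/[CH2:6][B:7](OC)OC>>COC[C@H:5]([CH:3]=[CH2:6])[B:7](OC)OC`. The step drawn here, read from left to right, is a 1,3-borotropic shift of an allylboron compound. Which of the two has to be made, and which has to be broken? B7-C5 forms and B7-C6 breaks. Now read the reactant from left to right. You start at a methoxymethyl group, whose methylene carbon is attached to C5. C5 carries one hydrogen and is double-bonded to C3, which also carries one hydrogen. The double bond is drawn trans: the methoxymethyl group on C5 and the carbon C6 on C3 stand on opposite sides of it. C6 is a methylene carbon, singly bonded to C3 and to boron. And the boron atom? B7 has three neighbours: C6 and the oxygens of two methoxy groups. So you are looking at a chain of three carbons, C5, C3 and C6, with boron on one end of it. Where does the boron atom stand in the product? On C5, the other end of the chain. What becomes of the double bond? C3-C5 drops to a single bond, and C6-C3 rises to a double bond. The three carbons stay linked in the same sequence, and the methoxy groups on boron and the methoxymethyl group stay as drawn. What is new in the product is the carbon-boron bond at C5 and the terminal double bond: C5 now bears hydrogen, the methoxymethyl group, B7 and C3, four different substituents, and it is drawn as a stereocentre, while C6 is a terminal methylene carbon. Geometries from B3LYP-D3(BJ)/def2-SVP; on them electronic energies in the gas phase, barriers from the reactant at its lowest located minimum. +1.6 kcal/mol: by so much this step's barrier moves from M06-2X/def2-TZVP, 39.4 kcal/mol, to ωB97M-V/def2-TZVP, 41.0 kcal/mol. Of its class 87 steps are computed alike: for them that move has a median of +1.6 kcal/mol, and eight of ten lie between +1.2 kcal/mol and +1.8 kcal/mol: this step lies inside that span. In eight of ten or more of these steps the class's median, added to the barrier at M06-2X/def2-TZVP, gave the barrier at ωB97M-V/def2-TZVP to within 0.4 kcal/mol: on a next step of the class computed alike allow for that much. For this step too the sum came within the allowance: 41.0 kcal/mol, 0.0 kcal/mol from its barrier at ωB97M-V/def2-TZVP; with nothing added the two barriers lie 1.6 kcal/mol apart; this step is one of the 87 steps counted.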